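A forecaster working blind saw the drawn structures and the bonds that change, and saw no computed number. The reaction as drawn is `COC(=O)[c:4]1ccc([C@H]2SCC(=O)N2c2ccc(N3CCN(Cc4cccc([N+](=O)[O-])c4)CC3)cn2)[c:6](OC)[cH:2]1.[CH3:3]>>COC(=O)[C:4]1=CC=C([C@H]2SCC(=O)N2c2ccc(N3CCN(Cc4cccc([N+](=O)[O-])c4)CC3)cn2)[C:6](OC)[C@H:2]1[CH3:3]`. The drawing shows an attack of a small carbon radical on a carbon of a six-membered aromatic ring. In the substrate, C2 carries a hydrogen and stands in the ring between C4, which bears the ester group, and C6, which bears the methoxy group. The bond C2-C3 forms between that ring carbon and the carbon of the methyl radical, and in the product as drawn the unpaired electron sits on C6.

The forecaster reasoned that loss of the ring's aromatic character would be the main source of the barrier. It expected the spin of the new radical to spread over C4, C6 and the ring carbon para to C2. The spin should reach the ester group through C4. The methoxy oxygen should give C6 some stabilization. The forecaster thought the methyl radical mildly nucleophilic and expected this ring carbon to attract it slightly better than plain benzene would. It judged that the two flanking substituents would cost little because attack should come from above the ring. The forecaster concluded that the barrier should lie somewhat below that of an unactivated arene. It expected an exothermic step and an early transition state. The forming bond was expected to stay well beyond a normal single bond. The stabilized product radical was thought to make the transition state slightly earlier than for benzene.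

Turning to energies, numbers mean gas-phase electronic energy, measured from the separate molecules. Both geometries and energies were produced by OrbMol v2 (a neural network potential). The calculation arrives at a barrier that comes to 4.5 kcal/mol; the blind guess of 8.0 kcal/mol for the barrier lies 3.5 kcal/mol over the calculated value. Next comes a reaction energy that comes to -20.4 kcal/mol between the isolated, relaxed molecules of both sides. The path was traced from one initial conformer.

The geometry begins with the two ring bonds at C2, where the optimised structures have C6-C2 at 1.38 Å at the reactant end of the path and C4-C2 measuring 1.39 Å at the reactant end of the path. The other side of the step shows C6-C2 of length 1.50 Å at the path's end, C4-C2 measuring 1.50 Å at the product end and C2-C3 measuring 1.55 Å at the product end of the path. At the saddle point the ring bonds appear with C6-C2 measuring 1.41 Å at the saddle and C4-C2 measuring 1.42 Å at the transition state. The forming bond there shows C2-C3 measuring 2.20 Å in the transition structure; the forecast of 2.30 Å for C2-C3 is 0.10 Å longer than the calculated value. The potential mimics ωB97M-V/def2-TZVPD. The energy of the separated reactants was raised by four tenths of a kcal/mol, a shift fitted to DFT on steps of this kind.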